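Let us put the phenyl member on the board: `C/[N:4]=[C:3](\c1ccccc1)[O:7][c:2]1ccccc1>>C[N:4]([C:3](c1ccccc1)=[O:7])[c:2]1ccccc1`. Around the reacting atoms we see a methyl group on N4, a phenyl group on C3, and O7 joining C3 to C2, a carbon of a second benzene ring. The methyl group on N4 and the unsubstituted ring at C2 stay the same in all five members.

What must happen is also shared. The ring at C2 moves from oxygen to nitrogen: C2-N4 forms and C2-O7 breaks. O7-C3 rises to a double bond, and C3-N4 drops to a single bond.

What differs is the group on C3, the carbon bonded to both O7 and N4. That group stands directly on a reacting atom, and its own bond to C3 is among none of the bonds that change.

We can sort the five as drawn. In two of them a ring carbon is bonded to C3: the phenyl member above and the 3,5-difluorophenyl member, `C/[N:4]=[C:3](/[O:7][c:2]1ccccc1)c1cc(F)cc(F)c1`, with two fluorines on that ring. In the other three a saturated carbon is bonded to C3: the dimethoxymethyl member, `C/N=C(/Oc1ccccc1)C(OC)OC`, with two methoxy groups on that carbon; the trifluoromethyl member, `C/N=C(/Oc1ccccc1)C(F)(F)F`, with three fluorines; and the cyanomethyl member, `C/N=C(\CC#N)Oc1ccccc1`, where a methylene end carries the cyano group.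

Two things are open. How high is the climb for each group on C3? And which other quantity changes from member to member along with that climb?

We need one convention on the board: energies are given in electronic energy at ωB97M-V/def2-TZVP//B3LYP-D3(BJ)/def2-SVP in the gas phase, unless something else is named, and a barrier is counted from the reactant at its lowest located minimum. We begin with one member from each of our two sets: the barrier in electronic energy above the reactant at its lowest located minimum at ωB97M-V/def2-TZVP//B3LYP-D3(BJ)/def2-SVP in the gas phase for the phenyl member, 40.2 kcal/mol, is lower than that for the dimethoxymethyl member, 41.6 kcal/mol. The other ring-bearing member comes in with a 41.2 kcal/mol barrier in electronic energy above the reactant at its lowest located minimum at ωB97M-V/def2-TZVP//B3LYP-D3(BJ)/def2-SVP in the gas phase for the 3,5-difluorophenyl member. That leaves two groups on the board, and the highest barriers in electronic energy above the reactant at its lowest located minimum at ωB97M-V/def2-TZVP//B3LYP-D3(BJ)/def2-SVP in the gas phase in the series are about the same: 43.9 kcal/mol for the cyanomethyl member and 43.6 kcal/mol for the trifluoromethyl member.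

Now the transition state itself. By bond order is meant the Wiberg bond order in the IAO basis, at B3LYP-D3(BJ)/def2-SVP. How far has each bond come on that scale? The transition state is central in all five members. Two members deserve a closer look. C2-N4 has covered 46% of the way to its product bond order at the transition state of the trifluoromethyl member, and C2-O7 has covered 49% of the way to its product bond order. At the transition state of the trifluoromethyl member, C2-O7 and C2-N4 are about equally far along. Back at the structure we began with, C2-N4 has covered 49% of the way to its product bond order at the transition state of the phenyl member, and C2-O7 has covered 40% of the way to its product bond order.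

Distances are the other thing we can read at the transition state, one bond at a time. We take the bond that forms. In rising order of the length of C2-N4 at the transition state: the phenyl member, 1.82 Å, and the 3,5-difluorophenyl member, 1.83 Å, and the dimethoxymethyl member, 1.84 Å, about the same; the cyanomethyl member, 1.89 Å; the trifluoromethyl member, 1.93 Å. Does the C2-N4 distance go along with the barrier?

Among the five members, in every pair that differs in both, the lower barrier in electronic energy above the reactant at its lowest located minimum at ωB97M-V/def2-TZVP//B3LYP-D3(BJ)/def2-SVP in the gas phase goes with the shorter C2-N4 distance at the transition state; in one further pair the barrier differs though that distance does not.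

Now the bond that breaks. In rising order of the length of C2-O7 at the transition state: the phenyl member, 1.69 Å, and the 3,5-difluorophenyl member, 1.71 Å, and the dimethoxymethyl member, 1.72 Å, about the same; the cyanomethyl member, 1.76 Å; the trifluoromethyl member, 1.81 Å. And does the C2-O7 distance go along with the barrier?

Among the five members, in every pair that differs in both, the lower barrier in electronic energy above the reactant at its lowest located minimum at ωB97M-V/def2-TZVP//B3LYP-D3(BJ)/def2-SVP in the gas phase goes with the shorter C2-O7 distance at the transition state; in one further pair the barrier differs though that distance does not.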